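`C/[N:5]=[N+:7](\C)[N-:2]C(=O)C(F)(F)F.C[C:9](CC#N)=[CH2:1]>>C[N:5]1[N:7](C)[N:2](C(=O)C(F)(F)F)[CH2:1][C@@:9]1(C)CC#N`

`C/[N:5]=[N+:7](\C)[N-:2]C(=O)C(F)(F)F.CO[C:9](C)=[CH2:1]>>CO[C@@:9]1(C)[N:5](C)[N:7](C)[N:2](C(=O)C(F)(F)F)[CH2:1]1`

Each of the two reactions drawn here, read from left to right, is a 1,3-dipolar cycloaddition of an azimine to an alkene.

Both reactions start from the same azimine, an open chain of three nitrogen atoms. N5 carries a methyl group and a double bond to the central N7; N7 carries a second methyl group and the formal positive charge; N2, at the other end of the chain, carries the formal negative charge and a trifluoroacetyl group. The partner in each reaction is an alkene with a methylene end, C1, double-bonded to C9, and C9 also bears a methyl group. Two bonds form, N5-C9 and N2-C1, and these join the two ends of the nitrogen chain to the two alkene carbons. N5-N7 drops to a single bond and C9-C1 drops to a single bond; no bond breaks. The one group that is changed is the remaining substituent on C9: in the cyanomethyl member it is a methylene carbon bearing a cyano group, and in the methoxy member it is an oxygen atom bearing a methyl group. This group sits directly on C9, an atom that gains a bond, and one bond away from C1. Each product is a neutral, saturated five-membered ring of three adjacent nitrogen atoms and two carbon atoms, with the methyl group and the changed group both on the same ring carbon.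

A gap is called only where it is larger than 1.0 kcal/mol; both members' barriers are counted from the separated molecules; no structure is optimised anew in the solvent model: the geometries are the gas-phase ones; the kind of energy and the level stay the same throughout: electronic energy, at B3LYP-D3(BJ)/def2-SVP. Each member's transition state is the endo one; the exo paths are not compared here. Endo and exo go by the alkene's methyl group here, and not by the group that is varied.

For the cyanomethyl member the barrier in the gas phase is 4.2 kcal/mol, for the methoxy member it is 7.8 kcal/mol: the cyanomethyl member has the lower barrier, by 3.6 kcal/mol.

The barriers in a conductor-like polarizable continuum model of toluene are 7.9 kcal/mol for the cyanomethyl member and 11.3 kcal/mol for the methoxy member: the cyanomethyl member has the lower barrier, by 3.4 kcal/mol.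

With the change of medium the cyanomethyl member's barrier moves by +3.7 kcal/mol and the methoxy member's by +3.5 kcal/mol; taken as the methoxy member's barrier less the cyanomethyl member's, the gap is +3.6 kcal/mol in the gas phase and +3.4 kcal/mol in the conductor-like model of toluene, a move of 0.2 kcal/mol.

Over 133 counted pairs, made of 124 reactions of this class, by size, the median move is 2.7 kcal/mol for a barrier and 0.5 kcal/mol for a gap, and eight gaps of ten move by 1.0 kcal/mol or less; the order that is called in the gas phase, in 78 pairs, stands in the conductor-like model of toluene in 62, is turned round in none and is too close to call in 16; the class's count takes in this pair too.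

When a further pair of the class is taken up, the estimate of the gap in the conductor-like model of toluene is the gap in the gas phase, to within 1.0 kcal/mol in eight cases of ten; against a gap's 0.5 kcal/mol, a barrier's own median move is 2.7 kcal/mol: twice as much or more; none of these numbers says how accurate the continuum model is.

Here the gap moves by 0.2 kcal/mol, which is within the allowance of 1.0 kcal/mol; and the order stands: the lower barrier is the cyanomethyl member's in the gas phase and in the conductor-like model of toluene.

How often such an estimate holds was counted on some computed cases of the class; for further cases it may hold less often.

Outside that comparison, on the same geometries, the more reliable ωB97M-V/def2-TZVP gives gas-phase barriers of 13.4 kcal/mol for the cyanomethyl member and 17.8 kcal/mol for the methoxy member.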